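Reaction as drawn: `CC(=O)[N:8]=[S@@:1](c1cccc(C#N)c1)[CH2:7][CH:6]=[CH2:2]>>CC(=O)[N:8]([CH2:2][CH:6]=[CH2:7])[S:1]c1cccc(C#N)c1`.

The forecaster thought the allyl unit would move from sulfur to nitrogen in one concerted shift. As drawn, from left to right, this step is a [2,3] rearrangement of an allyl sulfilimine to an N-allyl sulfenamide.

Reading the drawing atom by atom: S1 carries the aryl ring with its cyano group, and it carries the allyl chain through C7. The chain runs C7, C6, C2, and in the reactant the double bond lies between C6 and C2. N8 is doubly bonded to S1 and bears the acetyl group. In the product N8 has three single bonds, to S1, to C2 and to the acetyl carbon. S1 ends with two single bonds, to the aryl ring and to N8. The aryl ring stays on S1 and the acetyl group stays on N8 from one side of the arrow to the other. The allyl chain has no substituent on C2, C6 or C7. C2-N8 forms and C7-S1 breaks. As drawn, C2-C6 drops to a single bond and C6-C7 rises to a double bond.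

The forecaster reasoned that the acetyl group should make N8 less nucleophilic and so raise the barrier somewhat. It reasoned that the cyano-bearing ring should withdraw electron density and weaken C7-S1. It also expected the acetyl group to stabilise the product amide strongly. The forecaster argued that a strongly exothermic step should push the transition state toward the reactant side. It guessed a figure for the barrier and a length for each of the two bonds. The forecaster concluded that the transition state would be early.

Now the calculation. The optimised transition state has a single imaginary frequency of 219i cm-1.

How high is the climb? What follows is electronic energy at ωB97M-V/def2-TZVP on geometries from B3LYP-D3(BJ)/def2-SVP in the gas phase wherever nothing else is named, with each barrier counted from the minimum at the reactant end of the path. The calculation gives a barrier of 21.5 kcal/mol in electronic energy above the minimum at the reactant end of the path at ωB97M-V/def2-TZVP//B3LYP-D3(BJ)/def2-SVP in the gas phase. The blind forecast of 21.0 kcal/mol for the barrier in electronic energy above the minimum at the reactant end of the path at ωB97M-V/def2-TZVP//B3LYP-D3(BJ)/def2-SVP in the gas phase came out 0.5 kcal/mol too low, which counts as a hit. The step as a whole carries a reaction energy in electronic energy between the minima at the two ends of the path at ωB97M-V/def2-TZVP//B3LYP-D3(BJ)/def2-SVP in the gas phase that comes to -20.6 kcal/mol.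

On to the geometry. Take C7-S1: the path opens with C7-S1 at 1.90 Å at the reactant end of the path and reaches C7-S1 at 2.51 Å at the transition state. The forecast of 2.35 Å for C7-S1 came out 0.16 Å too short. On the nitrogen side, the path closes with C2-N8 at 1.47 Å at the product end of the path and passes through C2-N8 at 2.31 Å at the transition state. The forecast of 2.15 Å for C2-N8 came out 0.16 Å too short.

Which of the two bonds moves in the mode that crosses the saddle point? Of the stretching of the two forming and breaking bonds in the imaginary mode, C2-N8 makes up 72%, and of the stretching of the two forming and breaking bonds in the imaginary mode, C7-S1 makes up 28%.

Charges and bond orders come next: charges are IAO charges and bond orders are Wiberg bond orders in the IAO basis, at B3LYP-D3(BJ)/def2-SVP. Where does the charge sit at the two points of the path? Sulfur shows a charge of 0.85 e on S1 at the reactant end of the path against a charge of 0.57 e on S1 at the transition state. For nitrogen the pair is a charge of -0.68 e on N8 at the reactant end of the path against a charge of -0.57 e on N8 at the transition state. At one allyl end there is a charge of -0.34 e on C7 at the reactant end of the path against a charge of -0.25 e on C7 at the transition state. The other allyl end has a charge of -0.26 e on C2 at the reactant end of the path against a charge of -0.20 e on C2 at the transition state.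

Then the bonds themselves. The saddle point carries a bond order of 0.29 for C2-N8 and a bond order of 0.31 for C7-S1. Inside the allyl chain it has a bond order of 1.48 for C6-C7 and a bond order of 1.49 for C2-C6.

How far has each bond come? C2-N8 has covered 29% of the way to its product bond order, and C7-S1 has covered 62% of the way to its product bond order. At the transition state, C2-N8 is less advanced than C7-S1. The calculation also has a synchronicity of 0.63 at the transition state. On average the two forming and breaking bonds stand at 46% of their change in bond order at the transition state. The blind forecast that the transition state would be early does not hold: the saddle point is central.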